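Trust the drawing and start at the reactant end of the path, with the two molecules as they are written: `C[Si](C)(C)[C:6](C)=[N+:1]=[N-:4].Cl[C:8]#[CH:2]>>C[Si](C)(C)[C@:6]1(C)[N:1]=[N:4][C:8](Cl)=[CH:2]1`. On the left stands `C[C:6](=[N+:1]=[N-:4])[Si](C)(C)C`: C6 carries a methyl group and a trimethylsilyl group and is double-bonded to N1, which bears the positive formal charge, while N4 at the end of the chain bears the negative one. On the right stands `[CH:2]#[C:8]Cl`, a chain of two carbons in which C8 holds the chlorine and C2 the hydrogen, with a triple bond between those two atoms.

As drawn, from left to right, this step is a 1,3-dipolar cycloaddition of a diazo compound to an alkyne.

Now read the other side of the arrow, atom by atom. C6 is joined to C2, and N4 is joined to C8, so the carbon with the chlorine ends up on the terminal nitrogen. Those are the two bonds that form. C6-N1 drops to a single bond and C2-C8 drops to a double bond. N1 and N4 stay joined on both sides of the arrow, and both lose their formal charges in the product. C2 keeps its hydrogen, C8 keeps its chlorine, and the silicon stays on C6. The drawn product `C[C@:6]1([Si](C)(C)C)[CH:2]=[C:8](Cl)[N:4]=[N:1]1` holds a ring of five atoms, C6, N1, N4, C8 and C2, and C6 now carries four different groups.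

Numbers need their terms pinned down. Unless something else is named, an energy here is an electronic energy at B3LYP-D3(BJ)/def2-SVP in the gas phase, and a barrier is counted from the complex of the two partners. Bond orders are Wiberg bond orders in the IAO basis and charges are IAO charges.

Look at the pairs C6 and C2, N4 and C8. Where do these atoms stand close to the start of the stretch? 3% into the stretch of the path in which the bonds change, the electronic energy at B3LYP-D3(BJ)/def2-SVP in the gas phase stands at 9.5 kcal/mol above the complex of the two partners; C6-C2 is 2.58 Å long (bond order 0.07), N4-C8 is 2.62 Å long (0.06).

How high is the barrier between the two ends of the path? The climb comes out as a barrier of 15.7 kcal/mol in electronic energy above the complex of the two partners at B3LYP-D3(BJ)/def2-SVP in the gas phase. Beside it stands a barrier of 17.3 kcal/mol in electronic energy above the complex of the two partners at ωB97M-V/def2-TZVP//B3LYP-D3(BJ)/def2-SVP in the gas phase.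

A sceptic wants the summit located. Where does the transition state lie? The transition state lies at 28% of the stretch of the path in which the bonds change. Is that position early? Judged by how far the bond changes have come, the transition state is early. The path has a single stage.

Take C6-C2 and N4-C8 once more: what has become of these two bonds on the far side of the transition state? 48% into the stretch of the path in which the bonds change, the electronic energy at B3LYP-D3(BJ)/def2-SVP in the gas phase stands at 7.9 kcal/mol above the complex of the two partners; C6-C2 is 2.05 Å long (bond order 0.59), N4-C8 is 2.09 Å long (0.50). At 48% of that stretch the path is not yet at its end: the energy there lies 65.7 kcal/mol above the minimum at the product end of the path. The calculation gives a -57.8 kcal/mol reaction energy in electronic energy between the minima at the two ends of the path at B3LYP-D3(BJ)/def2-SVP in the gas phase.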